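`COC(=O)c1ccc([C@H:6]([CH:5]=[CH2:1])[S:2][C:4]#[N:7])cc1>>COC(=O)c1ccc(/[CH:6]=[CH:5]/[CH2:1][N:7]=[C:4]=[S:2])cc1`

`C1CCC([C@@H:6]([CH:5]=[CH2:1])[S:2][C:4]#[N:7])C1>>C1CCC(/[CH:6]=[CH:5]/[CH2:1][N:7]=[C:4]=[S:2])C1`

The two reactions shown share their class: either one, taken from left to right as drawn, is a [3,3]-sigmatropic rearrangement of an allylic cyanate or thiocyanate to an isocyanate or isothiocyanate.

The single change between the two structures is the group on C6: a benzene ring in the 4-(methoxycarbonyl)phenyl member, with the ester group on the ring carbon opposite the one bonded to C6, and a saturated five-membered carbon ring in the cyclopentyl member. On the left-hand side, each member is an allylic thiocyanate: C6 carries one hydrogen, that group, S2 and the vinyl unit C5-C1, with C1 as the terminal methylene; S2 is bonded to C4, and C4 to N7 by a triple bond. On the right-hand side stands an allylic isothiocyanate: N7 is bonded to C1, and C4 sits between N7 and S2 with a double bond to each. Both members have the same bond changes. N7-C1 is a new bond. S2-C6 is lost. C6-C5 rises to a double bond. C5-C1 drops to a single bond. C4-S2 rises to a double bond. N7-C4 is a triple bond on the left-hand side and a double bond on the right-hand side. The changed group stands on C6 on each side, directly on an atom whose bonds change: beside S2 on the left-hand side, and at one end of the alkene C6-C5 on the right-hand side, with C5 joined to C1, the methylene carrying N7.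

The structures of reactants and products were optimised once, in the gas phase, and both media use them; which member has the lower, that is the more negative, reaction energy is said only for differences above 1.0 kcal/mol; right-hand side less left-hand side, taken between the reactant and the product, each at its lowest located minimum: that is either member's reaction energy; neither the kind of energy nor the level changes: each number is an electronic reaction energy at B3LYP-D3(BJ)/def2-SVP.

The reaction energies in the gas phase are -17.4 kcal/mol (the 4-(methoxycarbonyl)phenyl member) and -12.3 kcal/mol (the cyclopentyl member): the 4-(methoxycarbonyl)phenyl member is lower in reaction energy by 5.1 kcal/mol.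

Taken in a conductor-like polarizable continuum model of toluene, the reaction energy is -16.4 kcal/mol in the 4-(methoxycarbonyl)phenyl member's case and -11.1 kcal/mol in the cyclopentyl member's; the 4-(methoxycarbonyl)phenyl member's reaction energy is the lower of the two, by 5.3 kcal/mol.

The cyclopentyl member's reaction energy less the 4-(methoxycarbonyl)phenyl member's equals the energy of an exchange on paper, in which the cyclopentyl member's reaction runs forwards and the 4-(methoxycarbonyl)phenyl member's backwards.

The step from the gas phase to the conductor-like model of toluene changes the reaction energy of the 4-(methoxycarbonyl)phenyl member by +1.0 kcal/mol and that of the cyclopentyl member by +1.2 kcal/mol: the difference goes from +5.1 kcal/mol to +5.3 kcal/mol, a change of 0.2 kcal/mol.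

Within the class (205 counted pairs from 147 reactions), the median sizes are 1.5 kcal/mol for the shift of a reaction energy and 0.2 kcal/mol for the change of a difference; in eight pairs out of ten the change stays at 0.5 kcal/mol or less; a lower member can be named in the gas phase in 151 pairs: in the conductor-like model of toluene the same member is lower in 143, the other in none, and the call is too close in 8; this pair was itself counted.

Looking ahead to the next pair of this class, the difference in the conductor-like model of toluene can be put equal to the one in the gas phase, a rule that is off by 0.5 kcal/mol or less eight times out of ten; in 143 of the 151 ranked pairs the lower member stays the same; for a single reaction energy the median shift is 1.5 kcal/mol, two times the difference's 0.2 kcal/mol or more; the 0.5 kcal/mol reflects how the differences scatter, not how accurate the continuum model is.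

Carried over unchanged, this pair's difference would be off by 0.2 kcal/mol, within the 0.5 kcal/mol allowed; and the 4-(methoxycarbonyl)phenyl member keeps the lower reaction energy from the gas phase to the conductor-like model of toluene.

How often such an estimate holds was counted on some computed cases of the class; for further cases it may hold less often.

With the geometries unchanged, a better level, ωB97M-V/def2-TZVP, gives gas-phase reaction energies of -7.9 kcal/mol for the 4-(methoxycarbonyl)phenyl member and -4.4 kcal/mol for the cyclopentyl member.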